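Let us put the step on the board and take our time over it: `C[Si](C)(C)[C@@H:4]1[C:7](=O)[CH:3]=[C:1]1C1OCCO1>>C[Si](C)(C)/[CH:4]=[C:1](\C1OCCO1)[CH:3]=[C:7]=O`.

On seeing these structures the forecaster thought of the carbonyl in the ring, and it reasoned, mistakenly, that the oxygen lone pairs should help accept the electron density developing at the carbonyl carbon; lone pairs are filled donor orbitals, and a carbonyl accepts through its π* orbital. We will come back to that thought once we have read what is drawn.

The reactant has a four-membered ring, and every member of that ring is carbon. The ring runs through C4, C7, C3 and C1. C4 carries the trimethylsilyl group and one hydrogen, C7 carries the carbonyl oxygen, C3 carries one hydrogen, and C1 carries the dioxolane group. Across the arrow, C7-C4 breaks. C3-C1 drops to a single bond. C1-C4 rises to a double bond, and C7-C3 rises to a double bond as well. On the right of the arrow an open chain runs through C4, C1, C3 and C7, with the oxygen at its far end. C4 is drawn with a defined configuration on the left, and the C1-C4 double bond is drawn with a defined geometry on the right.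

As drawn, from left to right, this step is an electrocyclic ring opening of a cyclobutenone to a vinylketene.

Now back to the forecaster. The forecaster expected the barrier to sit below that of a simple cyclobutene opening. The forecaster reasoned that the silyl group would rotate outward as the hydrogen rotated inward. It argued that such an outward path would get no special assistance and that the barrier would stay near the unsubstituted value. The dioxolane group was thought to do little beyond slight stabilization of the forming double bond. The forecaster pictured a saddle point with the ring still recognisable and the ketene not yet linear, and it concluded that the transition state would be central. The forecaster judged that this reasoning would be enough to name a barrier and a C7-C4 distance.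

That is all the reasoning from the structures, and we leave it on the left of the board. We take the calculation in the order of our questions: the breaking bond first, then how the bonds stand at the saddle point, then the energies.

Along the path we meet C7-C4 at 1.57 Å at the reactant end of the path and then C7-C4 at 2.09 Å at the transition state. The forecast of 2.12 Å for C7-C4 was 0.03 Å too long, which counts as a hit.

Next, the saddle point itself, which the calculation characterises by a single imaginary frequency of 591i cm-1. To ask how far each bond has come, we need our measure. By bond order is meant the Wiberg bond order in the IAO basis, by charge the IAO charge, at B3LYP-D3(BJ)/def2-SVP. The breaking bond shows a C7-C4 bond order of 0.45 at the transition state, and C7-C4 has made 55% of its change in bond order. Around the ring we read a C7-C3 bond order of 1.31, a C1-C4 bond order of 1.28 and a C3-C1 bond order of 1.43. The blind forecast that the transition state would be central holds: this is a central transition state. Along the path the bonds change in one stage.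

Now we can write energies on the board. For these, the level is ωB97M-V/def2-TZVP//B3LYP-D3(BJ)/def2-SVP in the gas phase and the energies are given in electronic energy, unless something else is named; a barrier is counted from the reactant at its lowest located minimum. Comparing the two sides of the arrow, the calculation arrives at a reaction energy in electronic energy between the separate, relaxed molecules of the two sides at ωB97M-V/def2-TZVP//B3LYP-D3(BJ)/def2-SVP in the gas phase that comes to -2.1 kcal/mol.

What does a continuum medium do to the climb? Going from the gas phase to a conductor-like polarizable continuum model of acetonitrile at B3LYP-D3(BJ)/def2-SVP, in electronic energy, raises the barrier, counted from the reactant at its lowest located minimum, by 1.4 kcal/mol. Toluene is the next question. Going from the gas phase to a conductor-like polarizable continuum model of toluene at B3LYP-D3(BJ)/def2-SVP, in electronic energy, moves the barrier, counted from the reactant at its lowest located minimum, by 0.7 kcal/mol, which counts as about the same. Now the other continuum model, for the same two media. Going from the gas phase to the SMD (solvation model based on density) continuum model of acetonitrile at B3LYP-D3(BJ)/def2-SVP, in electronic energy, raises the barrier, counted from the reactant at its lowest located minimum, by 1.4 kcal/mol. Going from the gas phase to the SMD (solvation model based on density) continuum model of toluene at B3LYP-D3(BJ)/def2-SVP, in electronic energy, moves the barrier, counted from the reactant at its lowest located minimum, by 0.8 kcal/mol, which counts as about the same.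

That leaves the question we have kept open all along: how high is the climb across the five levels? On the geometries optimised at B3LYP-D3(BJ)/def2-SVP, the saddle point's and those of the minima on both sides, the barrier in electronic energy above the reactant at its lowest located minimum in the gas phase comes to 25.8 kcal/mol at B3LYP-D3(BJ)/def2-SVP, 27.7 kcal/mol at M06-2X/6-311+G(d,p), 27.4 kcal/mol at M06-2X/def2-TZVP, 30.7 kcal/mol at ωB97X-D/def2-SVP and 28.2 kcal/mol at ωB97M-V/def2-TZVP. The blind forecast of 30.0 kcal/mol for the barrier in electronic energy above the reactant at its lowest located minimum at ωB97M-V/def2-TZVP//B3LYP-D3(BJ)/def2-SVP in the gas phase was 1.8 kcal/mol too high, which counts as a hit.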